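We begin at the reactant end of the path, with every bond as drawn on the left of the board. Here is the step: `C/[CH:9]=[N+:6](/C)[O-:2].O=C(C(F)(F)F)[C:4]1=[CH:3]CCC1>>C[C@H:9]1[N:6](C)[O:2][C@:4]2(C(=O)C(F)(F)F)CCC[C@H:3]12`. The step drawn here, read from left to right, is a 1,3-dipolar cycloaddition of a nitrone to an alkene. The ring that holds the reacting double bond sits under the dipole's middle atom, and the group on that ring's reacting carbon points away from that atom.

Let us read the partners atom by atom. The nitrone is `C/[CH:9]=[N+:6](/C)[O-:2]`. C9 carries a methyl group and a hydrogen and is double-bonded to N6; N6 carries a second methyl group and the formal positive charge; O2, bonded to N6, carries the formal negative charge. The alkene is `O=C(C(F)(F)F)[C:4]1=[CH:3]CCC1`, a five-membered carbon ring. Its double bond lies between C3 and C4. C3 carries one hydrogen. C4 carries a carbonyl group, and the carbon of that carbonyl group bears a trifluoromethyl group.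

On the right of the arrow stands `C[C@H:9]1[N:6](C)[O:2][C@:4]2(C(=O)C(F)(F)F)CCC[C@H:3]12`, with two five-membered rings that share one bond. Comparing the two sides, C9-C3 forms and O2-C4 forms, so two new bonds join the partners. C9-N6 drops to a single bond, and C3-C4 drops to a single bond.

We need two conventions for what comes next. What follows is electronic energy at B3LYP-D3(BJ)/def2-SVP in the gas phase, with each barrier counted from the complex of the two partners, wherever nothing else is named. Bond orders are Wiberg bond orders in the IAO basis and charges are IAO charges.

Now we walk along the path and keep our eyes on C9-C3 and O2-C4. At 26% of the stretch of the path in which the bonds change, the electronic energy at B3LYP-D3(BJ)/def2-SVP in the gas phase is 16.5 kcal/mol above the complex of the two partners, with C9-C3 at 2.23 Å (bond order 0.26), O2-C4 at 2.46 Å (0.13).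

Where does the transition state lie? The transition state is reached at 41% of the stretch of the path in which the bonds change. How high is that point? The calculation gives a barrier of 19.2 kcal/mol at B3LYP-D3(BJ)/def2-SVP in the gas phase, in electronic energy, above the complex of the two partners. Beside it stands a barrier of 23.8 kcal/mol at ωB97M-V/def2-TZVP//B3LYP-D3(BJ)/def2-SVP in the gas phase, in electronic energy, above the complex of the two partners.

How far have the two forming bonds come at that point? At the transition state the two forming bonds stand, on average, at 38% of their change in bond order; under 40% counts as early and over 60% as late, so it is early; the per cent of the stretch measures something else, the place on the way.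

Do C9-C3 and O2-C4 change together or one after the other? Along the path O2-C4 lags behind C9-C3. Where on the path does each of these bonds reach the middle of its change? C9-C3 reaches half of its change at 40% of the stretch of the path in which the bonds change, and O2-C4 reaches half of its change at 68% of that stretch. The path runs in one stage.

On the other side of the transition state we read C9-C3 and O2-C4 once more. At 97% of the stretch of the path in which the bonds change, the electronic energy at B3LYP-D3(BJ)/def2-SVP in the gas phase is 0.0 kcal/mol above the complex of the two partners, with C9-C3 at 1.57 Å (bond order 0.94), O2-C4 at 1.60 Å (0.82). At 97% of that stretch the path is not yet at its end: the energy there lies 8.8 kcal/mol above the minimum at the product end of the path. The step has a reaction energy of -8.8 kcal/mol at B3LYP-D3(BJ)/def2-SVP in the gas phase, in electronic energy, between the minima at the two ends of the path.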